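Which bonds change in the step `C[C:4](/C=C\[CH:5]=[CH:8]\O)=[O:9]>>C[C:4]12C=C[CH:5]1[CH:8](O)[O:9]2`, and how high is its barrier? What changes in this step is this: a carbon-carbon bond forms, a carbon-oxygen bond forms, a carbon-carbon double bond becomes a single bond and a carbon-oxygen double bond becomes a single bond; the class of this step holds steps that start from one molecule, taken from a public data set and computed anew, that share one pattern of such changes with it. For the class it counts which bonds change and which of them share an atom, nothing else in the molecule; no member has more than 9 non-hydrogen atoms.

The reactant is an open chain with a ketone at one end and an enol at the other. C4 is the ketone carbon: it bears a methyl group, the double-bonded O9 and one carbon of a further carbon-carbon double bond. C5 and C8 are the two carbons of the enol double bond. C8 carries the hydroxyl group and one hydrogen, while C5 carries one hydrogen and is joined to the other carbon of that further double bond. A bridge of two carbons therefore separates C4 from C5. In this step C4-C5 forms between the ketone carbon and the enol carbon on the bridge, and C8-O9 forms between the hydroxyl-bearing carbon and the ketone oxygen. C8-C5 drops to a single bond, and C4-O9 drops to a single bond. At the saddle point the reacting atoms C4, C5, C8 and O9 form a ring of four atoms. The product is new in having two four-membered rings that share one carbon-carbon bond: one contains an oxygen atom, the other a carbon-carbon double bond. C4 now bears the methyl group and O9, C8 bears O9 and the hydroxyl group, and O9 links C4 and C8.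

Measured from the minimum at the reactant end of the path, the two barriers share one level, B3LYP-D3(BJ)/def2-SVP in the gas phase, which also gave geometries and harmonic frequencies; in this class one molecule passes through the saddle point. The zero-point energy is the vibrational energy left at absolute zero; the saddle point's share less the starting point's is added to the electronic barrier. This step's barrier goes from 68.0 kcal/mol in electronic energy to 66.7 kcal/mol with zero-point energy: by -1.3 kcal/mol. In the 107 steps counted for this class the median correction is -1.6 kcal/mol, four in five from -2.5 kcal/mol to -1.0 kcal/mol; this step's correction lies inside that range. Taking 1.6 kcal/mol off the electronic barrier of each of these steps gave the one with zero-point energy to within 0.9 kcal/mol in at least four cases in five: the margin to keep. What the median correction gives here, 66.4 kcal/mol, misses the computed 66.7 kcal/mol by 0.3 kcal/mol: inside the margin.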